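I start with what sits around the reacting atoms. The step as drawn: `COC(=O)[C:2]1=[C:8](c2cccnc2)[N:3](C)[C:5](=[O:10])[C:7]1=[O:6]>>COC(=O)[C:2](/[C:8](c1cccnc1)=[N:3]/C)=[C:7]=[O:6].[C-:5]#[O+:10]`. N3 carries a methyl group and is bonded to the carbonyl carbon C5. C5 holds O10 and is bonded to C7, a second carbonyl carbon with O6. C8 carries the pyridine ring. C2 carries the ester group. The ring has five atoms as drawn.

As drawn, from left to right, this step is a loss of carbon monoxide from a pyrrole-2,3-dione to an imidoylketene.

I commit to the bookkeeping. N3-C5 breaks. C5-C7 breaks. C5 leaves with O10 as carbon monoxide. N3-C8 rises to a double bond. C7-C2 rises to a double bond. C2-C8 drops to a single bond. That leaves a ketene at C7 and an imine at C8.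

What should this cost? The forecaster reasoned that the step would lose the amide-type bond N3-C5 and the cyclic conjugation. It reasoned that the triple bond of carbon monoxide would not pay that back. The forecaster thought ketenes not especially stable. The forecaster expected the step to run uphill on electronic energy alone. The forecaster expected the ester group and the pyridine ring to lower both the barrier and the climb somewhat. It pictured both bonds of C5 stretching in one transition state. The forecaster guessed one value for the barrier and one for the reaction energy.

Now I need numbers. Unless something else is named, an energy here is an electronic energy at ωB97M-V/def2-TZVP on geometries from B3LYP-D3(BJ)/def2-SVP in the gas phase, and a barrier is counted from the reactant at its lowest located minimum. For the barrier itself, the calculation gives a 42.8 kcal/mol barrier in electronic energy above the reactant at its lowest located minimum at ωB97M-V/def2-TZVP//B3LYP-D3(BJ)/def2-SVP in the gas phase. The blind forecast of 38.0 kcal/mol for the barrier in electronic energy above the reactant at its lowest located minimum at ωB97M-V/def2-TZVP//B3LYP-D3(BJ)/def2-SVP in the gas phase lies 4.8 kcal/mol under the calculated value.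

I go through the kinds of energy from here. Zero-point energy is the vibrational energy that a molecule keeps even in its lowest vibrational state. With that term included, I reach a 39.5 kcal/mol barrier in electronic energy with zero-point energy above the reactant at its lowest located minimum at ωB97M-V/def2-TZVP//B3LYP-D3(BJ)/def2-SVP in the gas phase. Enthalpy brings a 40.2 kcal/mol barrier in enthalpy above the reactant at its lowest located minimum at ωB97M-V/def2-TZVP//B3LYP-D3(BJ)/def2-SVP in the gas phase. Then I arrive at a 38.3 kcal/mol barrier in free energy (harmonic, 1 atm) above the reactant at its lowest located minimum at ωB97M-V/def2-TZVP//B3LYP-D3(BJ)/def2-SVP in the gas phase. Treating the low modes separately, I get a 38.7 kcal/mol barrier in free energy (low modes after Grimme, 1 atm) above the reactant at its lowest located minimum at ωB97M-V/def2-TZVP//B3LYP-D3(BJ)/def2-SVP in the gas phase. The standard state is my next question, and I write down a 38.3 kcal/mol barrier in free energy (harmonic, 1 M) above the reactant at its lowest located minimum at ωB97M-V/def2-TZVP//B3LYP-D3(BJ)/def2-SVP in the gas phase. Its partner is a 38.7 kcal/mol barrier in free energy (low modes after Grimme, 1 M) above the reactant at its lowest located minimum at ωB97M-V/def2-TZVP//B3LYP-D3(BJ)/def2-SVP in the gas phase.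

Now I keep the geometries and change the level. The barrier in electronic energy above the reactant at its lowest located minimum in the gas phase, always with the saddle point and the minima on both sides as optimised at B3LYP-D3(BJ)/def2-SVP, comes to 45.8 kcal/mol at B3LYP-D3(BJ)/def2-SVP, 44.1 kcal/mol at B3LYP/6-31G(d), 46.7 kcal/mol at ωB97X-D/def2-TZVP and 42.8 kcal/mol at ωB97M-V/def2-TZVP. Step by step, in electronic energy in the gas phase, the change from B3LYP-D3(BJ)/def2-SVP to B3LYP/6-31G(d)//B3LYP-D3(BJ)/def2-SVP lowers the barrier, counted from the reactant at its lowest located minimum, by 1.7 kcal/mol. In the same way, in electronic energy in the gas phase, the change from B3LYP-D3(BJ)/def2-SVP to ωB97X-D/def2-TZVP//B3LYP-D3(BJ)/def2-SVP moves the barrier, counted from the reactant at its lowest located minimum, by 0.9 kcal/mol, which counts as about the same.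

I turn to solvent. Going from the gas phase to a conductor-like polarizable continuum model of toluene at B3LYP-D3(BJ)/def2-SVP, in electronic energy, raises the barrier, counted from the reactant at its lowest located minimum, by 2.8 kcal/mol. Staying with that solvent, going from the gas phase to the SMD (solvation model based on density) continuum model of toluene at B3LYP-D3(BJ)/def2-SVP, in electronic energy, raises the barrier, counted from the reactant at its lowest located minimum, by 4.4 kcal/mol. I switch solvent. Going from the gas phase to a conductor-like polarizable continuum model of acetonitrile at B3LYP-D3(BJ)/def2-SVP, in electronic energy, raises the barrier, counted from the reactant at its lowest located minimum, by 5.1 kcal/mol. With the other model, going from the gas phase to the SMD (solvation model based on density) continuum model of acetonitrile at B3LYP-D3(BJ)/def2-SVP, in electronic energy, raises the barrier, counted from the reactant at its lowest located minimum, by 6.7 kcal/mol.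

Where does the step lead? The step ends with a reaction energy in electronic energy between the minima at the two ends of the path at ωB97M-V/def2-TZVP//B3LYP-D3(BJ)/def2-SVP in the gas phase that comes to 26.2 kcal/mol. It also shows a reaction energy in electronic energy between the minima at the two ends of the path at B3LYP-D3(BJ)/def2-SVP in the gas phase that comes to 35.6 kcal/mol. I also find a reaction energy in electronic energy between the separate, relaxed molecules of the two sides at ωB97M-V/def2-TZVP//B3LYP-D3(BJ)/def2-SVP in the gas phase that comes to 29.0 kcal/mol. The blind forecast of 14.0 kcal/mol for the reaction energy in electronic energy between the separate, relaxed molecules of the two sides at ωB97M-V/def2-TZVP//B3LYP-D3(BJ)/def2-SVP in the gas phase lies 15.0 kcal/mol under the calculated value.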